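Here is the step as drawn: `CC1=C(C[C@@H]2/C(=C(/C)C[OH:5])CC[C@@H]2C)C(=O)OC1.Cn1cc[n+:2]([C:6](C)=O)c1.C[C:9](=O)[O-:1]>>CC1=C(C[C@@H]2/C(=C(/C)C[O:5][C:6](C)=O)CC[C@@H]2C)C(=O)OC1.C[C:9](=O)[OH:1].Cn1cc[n:2]c1`.

I begin with the bonds. O5-C6 has to form. H5-O1 has to form. C6-N2 has to break. O5-H5 has to break. What happens here is an acyl transfer from an acyl imidazolium ion to an alcohol, with a carboxylate taking the proton.

Now the neighbours of those atoms. O5 is the hydroxyl oxygen of the substrate. It sits on a methylene carbon. That methylene hangs on a double-bond carbon, which also carries a methyl group. The ring ester of the substrate carries no label in this step, so I leave it aside.

C6 is the carbonyl carbon of the acetyl group. It carries a methyl group and its carbonyl oxygen, and it is bonded to N2. N2 sits in the imidazolium ring and bears the formal positive charge as drawn. O1 is the acetate oxygen with the formal negative charge, and it is bonded to C9.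

So I have my questions. How long are the four changing bonds at the transition state? How far has each one changed there? What is the barrier? Where does the step finish?

I need reference lengths, so I take the reactant picture for the bonds that break. It has a C6-N2 length of 1.45 Å at the reactant end and an O5-H5 distance of 0.99 Å in the path's first minimum. For the new bonds I take the product picture. It has an O5-C6 length of 1.36 Å at the path's product end and an H5-O1 distance of 0.98 Å in the path's last minimum.

Now the saddle point. It shows O5-C6 of length 1.80 Å and H5-O1 at 1.30 Å and C6-N2 at 1.55 Å and O5-H5 at 1.13 Å at the transition state.

Lengths alone are one view, and I want bond orders too. The Wiberg bond orders were computed with GFN2-xTB. For the two new bonds, I read a bond order of 0.45 for O5-C6 in the transition state and a bond order of 0.32 for H5-O1. For the two bonds that break, I read a bond order of 0.77 for C6-N2 and a bond order of 0.51 for O5-H5. On the acetate, I note a bond order of 1.30 for C9-O1.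

Energy is what remains. Both energies and geometries come from a neural network potential named OrbMol v2. The potential was fitted to ωB97M-V with def2-TZVPD. A small network trained on like steps at the potential's target DFT level corrected each electronic energy. For the numbers here: counting starts at the minimum at the start of the path, in gas-phase electronic energy; at the start of the path the molecules form a single complex. How high is the barrier? The calculation returns an activation barrier of 15.2 kcal/mol. Where does the step finish? I write down a reaction energy that comes to -17.5 kcal/mol from the first minimum to the last, where the products remain together as one complex. A single conformer and arrangement of the partners was followed, and a lower one is not ruled out. The electronic energies include no zero-point energy, while a hydrogen moves in this step. The path ends with the imidazole off the carbon, and a shallow adduct in between cannot be ruled out at the reference level.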